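Student: How close can one get to the transition state of this step by looking at the structures alone?

Tutor: Let us begin with what the forecaster could see, and what it could not. It saw the structures, the bonds that change, the level of theory, the medium and what was asked. It saw no number from the calculation. Here is the step as drawn: `COC(=O)C[C:9]#[N+:5][S-:3].C/[CH:2]=[CH:8]\C=O>>COC(=O)C[C:9]1=[N:5][S:3][C@@H:2](C)[C@H:8]1C=O`. As drawn, from left to right, this step is a 1,3-dipolar cycloaddition of a nitrile sulfide to an alkene. Partner A is `COC(=O)C[C:9]#[N+:5][S-:3]`, which bears S3, N5 and C9, and partner B is `C/[CH:2]=[CH:8]\C=O`, which bears C2 and C8.

Read the drawing first. Two bonds form, C9-C8 and S3-C2. In the product, C9-N5 is a double bond and C8-C2 is a single bond. The product carries a five-membered ring.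

Now follow the forecaster's reasoning. The forecaster reasoned that no bond would break outright in this step. It expected the barrier to come only from bending the dipole out of linearity and pyramidalizing the alkene carbons. The forecaster thought the developing bonds should repay part of that cost. It judged the nitrile sulfide to be a high-energy dipole. The forecaster concluded that the transition state would be early and that the forming bonds would be long. It expected the path to be quite accessible from the complex. The forecaster reasoned that large sulfur would form a long bond. It expected S3-C2 to stay at a long absolute distance at the transition state. C9-C8 was expected to be a little shorter than that contact.

So much for the reasoning from the drawing; now we can turn to the calculation and take the items one at a time. Energies are given in electronic energy at ωB97M-V/def2-TZVP//B3LYP-D3(BJ)/def2-SVP in the gas phase, unless something else is named, and a barrier is counted from the complex of the two partners. How high is the climb? The calculation gives a barrier of 12.3 kcal/mol in electronic energy above the complex of the two partners at ωB97M-V/def2-TZVP//B3LYP-D3(BJ)/def2-SVP in the gas phase. The blind forecast of 12.5 kcal/mol for the barrier in electronic energy above the complex of the two partners at ωB97M-V/def2-TZVP//B3LYP-D3(BJ)/def2-SVP in the gas phase was 0.2 kcal/mol too high, which counts as a hit. Across the whole step lies a -40.2 kcal/mol reaction energy in electronic energy between the minima at the two ends of the path at ωB97M-V/def2-TZVP//B3LYP-D3(BJ)/def2-SVP in the gas phase. The path has a single stage.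

Next, what about the distances at the saddle point? The optimised structure has C9-C8 measuring 2.29 Å at the transition state. The forecast of 2.35 Å for C9-C8 was 0.06 Å too long, which counts as a hit. The other new bond shows S3-C2 measuring 2.56 Å. The forecast of 2.50 Å for S3-C2 was 0.06 Å too short, which counts as a hit. For scale, the finished ring has C9-C8 measuring 1.54 Å at the product end of the path and S3-C2 measuring 1.86 Å.

Distances are only one way of looking at a saddle point, so let us also look at the electrons. By bond order is meant the Wiberg bond order in the IAO basis, by charge the IAO charge, at B3LYP-D3(BJ)/def2-SVP. The sulfur atom shows S3 with a charge of -0.13 e at the reactant end of the path and S3 with a charge of 0.05 e at the transition state. Between the two molecules, partner A has given up 0.12 e of charge at the transition state, and partner B has taken up 0.12 e of charge at the transition state.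

Last comes the question of how far the bonds have come. The saddle point has C9-C8 with a bond order of 0.25 at the transition state and S3-C2 with a bond order of 0.35. Within the partners stand C9-N5 with a bond order of 2.21 and C8-C2 with a bond order of 1.48. As a share of the whole change, C9-C8 has made 26% of its change in bond order, and S3-C2 has made 36% of its change in bond order. The two forming bonds have made 31% of their change in bond order on average. The balance between them comes to a synchronicity of 0.84 at the transition state. The blind forecast that the transition state would be early holds: the saddle point is early.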